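`CO[C:7]1=[N:8][C@H:1](c2ccccc2)[CH2:5]1`

Four bonds are in play on our board today: C5-C1, C5-C7, N8-C1 and C7-N8. Here is the reaction as drawn: `CO[C:7]1=[N:8][C@H:1](c2ccccc2)[CH2:5]1>>CO[C:7](/[N:8]=[CH:1]\c1ccccc1)=[CH2:5]`. As drawn, from left to right, this step is a four-electron ring opening of a 1-azetine.

Let us read the left side slowly. The reactant `CO[C:7]1=[N:8][C@H:1](c2ccccc2)[CH2:5]1` holds a four-membered ring. Going round it, we meet C7, N8, C1 and C5. C7 carries the methoxy group and is joined to N8 by a double bond. C1 carries the phenyl group and one hydrogen, and it is drawn as a stereocentre. C5 is a methylene that links C1 back to C7.

Now the right side, `[CH2:5]=[C:7](/[N:8]=[CH:1]\c1ccccc1)OC`. The ring is open here, and we have a chain that runs from the methylene end C5 through C7 and N8 to C1. The methoxy group still stands on C7, and the phenyl group still stands on C1, which is now a doubly bonded carbon.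

Let us do the bookkeeping, one bond at a time. C5-C1 breaks. C5-C7 rises to a double bond. N8-C1 rises to a double bond. C7-N8 drops to a single bond. So every bond of the ring is involved: one is lost and three change their order. Counting the double bonds outside the phenyl ring, we find one on the left and two on the right.

That leaves us with some open questions. How high is the pass between the two ends? Where along the path does its top lie? How many stages does the path have? And how do the two ends stand against each other?

We need two conventions on the board before we go on. For the energies, unless something else is named, an energy here is an electronic energy at B3LYP-D3(BJ)/def2-SVP in the gas phase, and a barrier is counted from the minimum at the reactant end of the path. For the bonds, the bond orders are of Wiberg's kind, in the IAO basis.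

Let us put a finger on C5-C1 and walk along the path from the reactant end. In the calculation, at 4% of the stretch of the path in which the bonds change the electronic energy at B3LYP-D3(BJ)/def2-SVP in the gas phase is 13.8 kcal/mol above the minimum at the reactant end of the path, with C5-C1 at 1.76 Å (bond order 0.89).

Next we look at the top of the pass. How high is it? The crest comes out as a 36.5 kcal/mol barrier in electronic energy above the minimum at the reactant end of the path at B3LYP-D3(BJ)/def2-SVP in the gas phase. Next to that comes a 42.3 kcal/mol barrier in electronic energy above the minimum at the reactant end of the path at ωB97M-V/def2-TZVP//B3LYP-D3(BJ)/def2-SVP in the gas phase.

Where does that crest sit? The transition state comes at 44% of the stretch of the path in which the bonds change. And what about the bond that we have our finger on? C5-C1 reaches half of its change at 44% of that stretch. Judged by how far the bond changes have come, the transition state is central.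

How many stages have we walked through? The path has a single stage.

Now we cross over the crest and look at the same two atoms, C5 and C1, on the far side. Here the calculation places us at the last point we will read: at 98% of the stretch of the path in which the bonds change the electronic energy at B3LYP-D3(BJ)/def2-SVP in the gas phase is 13.9 kcal/mol above the minimum at the reactant end of the path, with C5-C1 at 2.74 Å (bond order 0.09). At 98% of that stretch the path is not yet at its end: the energy there lies 9.5 kcal/mol above the minimum at the product end of the path. The calculation gives a 4.4 kcal/mol reaction energy in electronic energy between the minima at the two ends of the path at B3LYP-D3(BJ)/def2-SVP in the gas phase.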